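Which bonds are made and broken in `Fc1cccc(-c2cc[n:7][c:5]([N:8]=[N+:1]=[N-:9])c2)c1>>Fc1cccc(-c2cc[n:7]3[n:9][n:1][n:8][c:5]3c2)c1`, and where does this step stand in its class?

The step drawn here, read from left to right, is an azide-tetrazole ring closure.

The bond to be made is N7-N9, and as drawn no bond is broken. N7 is the ring nitrogen of the reactant, a pyridine, and N9 is the terminal nitrogen of its azide group. That group is a chain of three nitrogens, N8, N1 and N9, joined to the ring through N8 at C5. The reactant is drawn with a formal positive charge on N1 and a formal negative charge on N9. C5 is the ring carbon next to N7 and carries no hydrogen, and N7 carries no substituent. The pyridine ring has one further substituent, a phenyl ring, on the carbon opposite N7. That phenyl ring has a fluorine meta to the bond joining the two rings.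

The product is a neutral fused bicycle, drawn with no formal charges. A five-membered ring of four nitrogens and one carbon shares an edge with the six-membered ring. Read round the new ring, the atoms stand in the order N7, N9, N1, N8, C5. N7 and C5 are the two atoms shared by the rings, and N7 now has three ring bonds. C5-N8, a single bond in the azide as drawn, gains double-bond character in the new ring.

The two levels differ in how the energy is computed, not in the structures: the geometries are those of B3LYP-D3(BJ)/def2-SVP; the comparison is of electronic energies in the gas phase; a reaction energy is the difference between the reactant and the product, each at its lowest located minimum.

This step's reaction energy reads 1.5 kcal/mol at B3LYP-D3(BJ)/def2-SVP and -4.1 kcal/mol at ωB97M-V/def2-TZVP; the shift is -5.6 kcal/mol; so the reaction energy changes sign with the level.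

In this class, with 401 steps counted, the median shift is -5.7 kcal/mol and eight of ten fall between -6.2 kcal/mol and -5.1 kcal/mol; this step, one of those counted, lies inside that span.

For a further step in this class, the reaction energy at ωB97M-V/def2-TZVP is estimated as the one at B3LYP-D3(BJ)/def2-SVP less 5.7 kcal/mol, usually to within 0.6 kcal/mol (how far that span reaches from its median); the margin tells how well the one level can stand in for the other in this class, not how accurate either is.

Applied to this step, the rule turns 1.5 kcal/mol into -4.2 kcal/mol (less 5.7 kcal/mol), where ωB97M-V/def2-TZVP gives -4.1 kcal/mol; the difference, 0.1 kcal/mol, is inside the margin.

How often such an estimate holds was counted on some computed cases of the class; for further cases it may hold less often.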